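I read the drawing first. Here is the step: `C[N:9]1[CH2:10][CH:6]=[C:5](C(=O)C(F)(F)F)[CH2:3]1>>C[n:9]1[cH:10][cH:6][c:5](C(=O)C(F)(F)F)[cH:3]1.[H][H]`. The ring has five atoms: N9, C10, C6, C5 and C3. N9 carries a methyl group and sits between C3 and C10. C3 carries H3, and C10 carries H10. Each of those two carbons is a ring methylene bonded to N9. C6 is double-bonded to C5. C5 carries the trifluoroacetyl group and is bonded to C3. The group therefore sits on the ring atom next to C3. On the other side, C10 has C6 as its neighbour, and C6 carries a plain hydrogen.

Now I list what must change. H10-C10 breaks. C3-H3 breaks. H10-H3 forms, and the two hydrogens leave as one molecule. C10-C6 and C5-C3 gain double-bond character. C6-C5 drops to a single bond.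

As drawn, from left to right, this step is a loss of dihydrogen from a five-membered ring (a 1,4-elimination across the ring).

I have a forecast made from these structures alone, and I go through it now. The forecaster pictured H3, C3, C5, C6, C10 and H10 as one cyclic array. It reasoned that the electrons could move around that array in a single shift. The forecaster concluded that no intermediate would be needed, and it expected one smooth stage. The forecaster argued, mistakenly, that the trifluoroacetyl group would weaken C3-H3 more than H10-C10, when it is H10-C10, at the γ position of the enone, that the group weakens through conjugation. It inferred that C3-H3 would change before H10-H3 along the path. The forecaster judged the step to be roughly thermoneutral or mildly endothermic overall. It reasoned that such a step should have its transition state near the middle of the path. The forecaster reasoned that two carbon-hydrogen bonds breaking while the new bond forms would be costly. It thought the new ring would pay back part of that cost. It guessed a figure for the barrier from that balance.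

Those are the expectations, and I set them aside. I turn to the calculation. Barriers are counted from the minimum at the reactant end of the path; unless something else is named they are given in electronic energy, in the gas phase, at B3LYP-D3(BJ)/def2-SVP. By bond order is meant the Wiberg bond order in the IAO basis, by charge the IAO charge.

I ask first what the path looks like as a whole. The blind forecast that the path would run in one stage holds: the path has a single stage.

I follow it from the reactant end. I stop on the climb and watch the three bonds around the leaving hydrogens: H10-H3, H10-C10 and C3-H3. At 27% of the stretch of the path in which the bonds change the electronic energy at B3LYP-D3(BJ)/def2-SVP in the gas phase is 41.4 kcal/mol above the minimum at the reactant end of the path, with H10-H3 at 1.29 Å (bond order 0.23), H10-C10 at 1.43 Å (0.60), C3-H3 at 1.36 Å (0.65).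

Where is the saddle point? The transition state lies at 36% of the stretch of the path in which the bonds change. As for its position, the blind forecast that the transition state would be central holds: judged by how far the bond changes have come, the transition state is central.

How high does it stand? The climb comes out as a 44.4 kcal/mol barrier in electronic energy above the minimum at the reactant end of the path at B3LYP-D3(BJ)/def2-SVP in the gas phase. Beside it, the calculation places a 46.9 kcal/mol barrier in electronic energy above the minimum at the reactant end of the path at ωB97M-V/def2-TZVP//B3LYP-D3(BJ)/def2-SVP in the gas phase. The blind forecast of 41.0 kcal/mol for the barrier in electronic energy above the minimum at the reactant end of the path at B3LYP-D3(BJ)/def2-SVP in the gas phase was 3.4 kcal/mol too low.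

Do the bonds change together or one after the other? I take the two carbon-hydrogen bonds that break. H10-C10 reaches half of its change at 36% of the stretch of the path in which the bonds change, and C3-H3 reaches half of its change at 39% of that stretch. H10-C10 and C3-H3 are about equally far along at the transition state. Now the bond that forms. H10-H3 reaches half of its change at 42% of the stretch of the path in which the bonds change. That leaves the sequence: the blind forecast that C3-H3 would change before H10-H3 along the path stays open: the calculation does not settle it.

I go on past the saddle point to the last point of the stretch in which the bonds change, and I look at the same three bonds. At 100% of the stretch of the path in which the bonds change the electronic energy at B3LYP-D3(BJ)/def2-SVP in the gas phase is 11.8 kcal/mol above the minimum at the reactant end of the path, with H10-H3 at 0.77 Å (bond order 0.93), H10-C10 at 2.15 Å (0.04), C3-H3 at 2.11 Å (0.04). At 100% of that stretch the path is not yet at its end: the energy there lies 12.6 kcal/mol above the minimum at the product end of the path. Overall the calculation gives a -0.8 kcal/mol reaction energy in electronic energy between the minima at the two ends of the path at B3LYP-D3(BJ)/def2-SVP in the gas phase.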